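`c12cc(ccc2c(=O)c(-c2c(cc(c([c:8]2)OC[CH:7]=[CH2:9])O[C@H]2[C@H](O)[C@H]([C@H](O)[C@@H](CO)O2)O)OC)co1)O`

At the transition state of this ring closure, how far is the radical carbon C8 from the alkene end C9?

I start with the drawing: `c12cc(ccc2c(=O)c(-c2c(cc(c([c:8]2)OC[CH:7]=[CH2:9])O[C@H]2[C@H](O)[C@H]([C@H](O)[C@@H](CO)O2)O)OC)co1)O>>[C@H]1([C@H](O[C@H]([C@@H]([C@H]1O)O)Oc1c2OC[CH:7][CH2:9][c:8]2c(-c2c(c3c(oc2)cc(O)cc3)=O)c(c1)OC)CO)O`

The change drawn is an attack of an aryl radical on an allyl group that closes a six-membered ring.

In the reactant, C8 is a ring carbon that carries the radical and has no hydrogen. One neighbour of C8 bears the allyl oxygen, and the other bears the fused ketone ring system. Further round the same benzene ring sit a methoxy group and an oxygen that links the sugar ring. The allyl oxygen is joined to a methylene group, that methylene group is joined to C7, and C7 is double-bonded to the terminal carbon C9.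

What has to change? C9-C8 forms. C9-C7 falls to a single bond. C7 carries the radical in the product. The new ring runs through C8, C9, C7, the methylene group, the allyl oxygen and the benzene carbon bearing that oxygen.

So what does the structure look like at the top of the climb, for both the new bond and the old double bond? The transition state has a C9-C8 length of 2.34 Å at the transition state, alongside C9-C7 at 1.34 Å at the transition state. For scale, the calculation places C9-C7 at 1.32 Å at the start of the path. The other side of the step shows C9-C8 of length 1.51 Å at the product end, alongside C9-C7 at 1.49 Å at the path's end.

Now the energy: how high is the climb, and where does the step come out? Gas-phase electronic energy is meant, counted from the minimum at the start of the path. Behind both energies and geometries stands a neural network potential named OrbMol v2. This ring closure has a 4.0 kcal/mol barrier. For the whole step, the computation shows a reaction energy that comes to -41.5 kcal/mol from one end of the path to the other. The path was followed from a single initial conformer. The potential was built to copy ωB97M-V in def2-TZVPD.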